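Consider the two reactions as drawn: `[CH:2]1=[CH:3][CH2:6][S:5][CH:8]=[CH:9]1>>[CH:2](/[CH:3]=[CH2:6])=[CH:9]/[CH:8]=[S:5]` for the hydrogen member and `C[Si](C)(C)O[C:2]1=[CH:3][CH2:6][S:5][CH:8]=[CH:9]1>>C[Si](C)(C)O/[C:2]([CH:3]=[CH2:6])=[CH:9]/[CH:8]=[S:5]` for the trimethylsiloxy member. Both reactants are six-membered rings holding one sulfur atom. In both members S5-C6 is the bond that breaks, and C6 is the saturated ring carbon. As drawn, C6-C3, C2-C9 and S5-C8 each rise to a double bond, and C3-C2 and C9-C8 each drop to a single bond. The open chain ends in a carbon-sulfur double bond at one terminus and a methylene group at the other. The group that varies stands on C2, which is bonded to neither S5 nor C6; C3 lies between C2 and C6. C2 keeps its place in the conjugated chain, bonded to C3 and C9 on both sides of the arrow. In the trimethylsiloxy member the oxygen of the group is bonded directly to C2, and the silicon with its three methyl groups stands beyond that oxygen.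

The forecaster reasoned that sulfur would draw electron density toward itself as the bond breaks. The forecaster pictured some cationic, allyl-like character spread over C6, C3 and C2. An oxygen on C2 should donate into this array and stabilize the positive character. The same donation should also stabilize the open product, and the forecaster reasoned that the transition state would follow that shift. The forecaster expected the trimethylsiloxy member to have the lower barrier, and it guessed a size for the gap.

The level here is ωB97M-V/def2-TZVP//B3LYP-D3(BJ)/def2-SVP in the gas phase and the kind of energy electronic energy, save where another is named; a barrier is measured from the reactant at its lowest located minimum. The blind forecast that the trimethylsiloxy member would have the lower barrier holds: the barrier in electronic energy above the reactant at its lowest located minimum at ωB97M-V/def2-TZVP//B3LYP-D3(BJ)/def2-SVP in the gas phase for the hydrogen member, 31.9 kcal/mol, is higher than that for the trimethylsiloxy member, 27.2 kcal/mol. On the size of the gap, the blind forecast of 2.0 kcal/mol for the gap by which the trimethylsiloxy member would lie below the other, both barriers taken in electronic energy above the reactant at its lowest located minimum at ωB97M-V/def2-TZVP//B3LYP-D3(BJ)/def2-SVP in the gas phase, came out 2.7 kcal/mol too small. Side by side, the barrier in electronic energy above the reactant at its lowest located minimum at ωB97M-V/def2-TZVP//B3LYP-D3(BJ)/def2-SVP in the gas phase of the trimethylsiloxy member lies 4.7 kcal/mol below that of the hydrogen member. For the level of the geometries, the barrier in electronic energy above the reactant at its lowest located minimum at B3LYP-D3(BJ)/def2-SVP in the gas phase for the hydrogen member, 24.1 kcal/mol, is higher than that for the trimethylsiloxy member, 18.9 kcal/mol. As for where the step ends, the reaction energy in electronic energy between the reactant and the product, each at its lowest located minimum at ωB97M-V/def2-TZVP//B3LYP-D3(BJ)/def2-SVP in the gas phase for the hydrogen member, 18.2 kcal/mol, is higher than that for the trimethylsiloxy member, 13.9 kcal/mol.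

Each transition state can now be read atom by atom, and charges are IAO charges and bond orders are Wiberg bond orders in the IAO basis, at B3LYP-D3(BJ)/def2-SVP. The one breaking bond is the place to start. S5-C6 at the transition state of the trimethylsiloxy member, 2.58 Å, is shorter than that bond at the transition state of the hydrogen member, 2.62 Å. The transition state is late in both members. The two ends of that bond come next, C6 and then S5. The charge on C6 at the transition state of the hydrogen member, -0.21 e, and that at the transition state of the trimethylsiloxy member, -0.20 e, are about the same. At the sulfur end, the charge on S5 at the transition state of the hydrogen member, -0.02 e, is more positive than that at the transition state of the trimethylsiloxy member, -0.07 e. Does the charge on S5 go along with the barrier here?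

In this pair the lower barrier in electronic energy above the reactant at its lowest located minimum at ωB97M-V/def2-TZVP//B3LYP-D3(BJ)/def2-SVP in the gas phase goes with the more negative charge on S5 at the transition state.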